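`C[SiH:8](C)[O:7]/[CH:4]=[CH:6]\[CH:1]=[N:9]\C1OCCO1`

Bonds to sort out: N9-Si8 and O7-Si8, in `C[SiH:8](C)[O:7]/[CH:4]=[CH:6]\[CH:1]=[N:9]\C1OCCO1>>C[SiH:8](C)[N:9](C1OCCO1)/[CH:1]=[CH:6]\[CH:4]=[O:7]`. As drawn, from left to right, this step is a 1,5-shift of a silyl group from oxygen to nitrogen.

Reading the left side, for later me: the reactant is one open chain, O7-C4-C6-C1-N9, with the silyl group at one end and a ring at the other. Si8 is bonded to O7 and also bears two methyl groups and one hydrogen; none of those three bonds changes in this step. O7 has two neighbours, Si8 and C4. C4 and C6 are joined by a double bond, each carries one hydrogen, and the drawing puts O7 and C1 cis across that double bond. C1 is joined to C6 by a single bond, carries one hydrogen and is doubly bonded to N9: an imine. The other neighbour of N9 is a carbon of a dioxolane, a five-membered ring of three carbons and two oxygens. That ring carbon sits between the two ring oxygens and bears one hydrogen; the other two ring carbons are methylene groups. None of the ring's bonds changes.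

Now the changes. N9-Si8 forms and O7-Si8 breaks. C4-O7 rises to a double bond, and C6-C4 drops to a single bond. C1-C6 rises to a double bond, and N9-C1 drops to a single bond.

New in the product: C4 is an aldehyde carbon, with O7 bonded to C4 alone, and N9 bears three single bonds, to Si8, C1 and the ring carbon. The drawing puts N9 and C4 cis across the new double bond.

Counted from the reactant at its lowest located minimum; in this class one molecule passes through the saddle point; all at B3LYP-D3(BJ)/def2-SVP in the gas phase, the geometries and harmonic frequencies too. Zero-point energy is what a molecule's vibrations keep at absolute zero; a barrier takes in its change from starting point to saddle point. In electronic energy 5.1 kcal/mol, with zero-point energy 5.5 kcal/mol: this reaction's correction comes to +0.4 kcal/mol. 46 reactions of the class are counted: their median correction is +0.5 kcal/mol, and four of five run from +0.3 kcal/mol to +0.9 kcal/mol. A margin of 0.4 kcal/mol around the electronic barrier plus 0.5 kcal/mol took in at least four in five of these reactions: keep it for a further reaction. 5.1 kcal/mol plus 0.5 kcal/mol makes 5.6 kcal/mol; computed: 5.5 kcal/mol; the gap, 0.1 kcal/mol, lies inside the margin.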